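Notes to self, the step as drawn: `CO[C:1](=[CH2:6])/[CH:5]=[CH:7]/C.C[C:2]#[C:9]C#N>>CO[C:1]1=[CH:5][C@@H:7](C)[C:2](C)=[C:9](C#N)[CH2:6]1`.

Bonds to make: C6-C9 and C7-C2, two new bonds between the two molecules. No bond is drawn as breaking outright. Inside the two molecules the drawn bonds change as well: C1-C5 rises to a double bond, C6-C1 drops to a single bond, and C5-C7 drops to a single bond. C9-C2 is the triple bond of `CC#CC#N` and stands as a double bond in `COC1=C[C@@H](C)C(C)=C(C#N)C1`.

Who carries what: C1 bears the methoxy group, C7 a methyl group, C2 a methyl group and C9 the cyano group. The methylene end C6 of `[CH2:6]=[C:1](/[CH:5]=[CH:7]/C)OC` ends up joined to C9, the carbon with the cyano group, and C7 ends up joined to C2. The drawn product has a ring of six carbons, C1, C5, C7, C2, C9 and C6 in that order, and C7 is a stereocentre there.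

The step drawn here, read from left to right, is a Diels-Alder reaction with an alkyne as the dienophile.

The saddle point and the minima on both sides were optimised at B3LYP-D3(BJ)/def2-SVP, and at the saddle point the reacting atoms form a ring of six atoms. Every other level here is a single point on those geometries.

What I want to pin down: how high is the barrier at the geometry's own level, what is the reaction energy there, and how far do these numbers differ from level to level?

For the energies: unless something else is named, barriers are counted from the separated molecules and given in electronic energy, in the gas phase, at B3LYP-D3(BJ)/def2-SVP. The geometry's own level gives a barrier that comes to 19.6 kcal/mol in electronic energy above the separated molecules at B3LYP-D3(BJ)/def2-SVP in the gas phase. For the step as a whole, the calculation has a reaction energy that comes to -60.3 kcal/mol in electronic energy between the separate, relaxed molecules of the two sides at B3LYP-D3(BJ)/def2-SVP in the gas phase.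

Now the single points, starting with B3LYP/6-31G(d). Here the step has a barrier that comes to 28.1 kcal/mol in electronic energy above the separated molecules at B3LYP/6-31G(d)//B3LYP-D3(BJ)/def2-SVP in the gas phase. Beside that barrier stands a reaction energy that comes to -52.1 kcal/mol in electronic energy between the separate, relaxed molecules of the two sides at B3LYP/6-31G(d)//B3LYP-D3(BJ)/def2-SVP in the gas phase. What is the shift?

With B3LYP-D3(BJ)/def2-SVP as the reference, B3LYP/6-31G(d)//B3LYP-D3(BJ)/def2-SVP gives a barrier, counted from the separated molecules, that is 8.5 kcal/mol higher, in electronic energy in the gas phase.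

The next two levels share one functional and differ in basis set. Take ωB97X-D/def2-SVP to begin with. This one has a barrier that comes to 23.8 kcal/mol in electronic energy above the separated molecules at ωB97X-D/def2-SVP//B3LYP-D3(BJ)/def2-SVP in the gas phase. With it goes a reaction energy that comes to -67.6 kcal/mol in electronic energy between the separate, relaxed molecules of the two sides at ωB97X-D/def2-SVP//B3LYP-D3(BJ)/def2-SVP in the gas phase. With B3LYP-D3(BJ)/def2-SVP as the reference, ωB97X-D/def2-SVP//B3LYP-D3(BJ)/def2-SVP gives a barrier, counted from the separated molecules, that is 4.2 kcal/mol higher, in electronic energy in the gas phase.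

Same functional, other basis set: ωB97X-D/def2-TZVP. The step now shows a barrier that comes to 26.0 kcal/mol in electronic energy above the separated molecules at ωB97X-D/def2-TZVP//B3LYP-D3(BJ)/def2-SVP in the gas phase. Its partner number is a reaction energy that comes to -61.6 kcal/mol in electronic energy between the separate, relaxed molecules of the two sides at ωB97X-D/def2-TZVP//B3LYP-D3(BJ)/def2-SVP in the gas phase. With B3LYP-D3(BJ)/def2-SVP as the reference, ωB97X-D/def2-TZVP//B3LYP-D3(BJ)/def2-SVP gives a barrier, counted from the separated molecules, that is 6.4 kcal/mol higher, in electronic energy in the gas phase.

One level remains, ωB97M-V/def2-TZVP. On the same geometries it has a barrier that comes to 25.1 kcal/mol in electronic energy above the separated molecules at ωB97M-V/def2-TZVP//B3LYP-D3(BJ)/def2-SVP in the gas phase. The step as a whole stands at a reaction energy that comes to -62.2 kcal/mol in electronic energy between the separate, relaxed molecules of the two sides at ωB97M-V/def2-TZVP//B3LYP-D3(BJ)/def2-SVP in the gas phase. With B3LYP-D3(BJ)/def2-SVP as the reference, ωB97M-V/def2-TZVP//B3LYP-D3(BJ)/def2-SVP gives a barrier, counted from the separated molecules, that is 5.5 kcal/mol higher, in electronic energy in the gas phase.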